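We put the reaction on the board as drawn: `C[C@H:2]1C[N:4]=[CH:6][O:5]1>>C[C@H:2]1C[N:4]1[CH:6]=[O:5]`. Of the ring bond between the methyl-bearing carbon and the oxygen and the new bond from that same carbon to the ring nitrogen, which has come furthest at the transition state?

The reactant `C[C@H:2]1C[N:4]=[CH:6][O:5]1` is a five-membered ring holding an oxygen, a nitrogen and a carbon-nitrogen double bond. The product `C[C@H:2]1C[N:4]1[CH:6]=[O:5]` is a three-membered ring whose nitrogen bears a formyl group. As drawn, C2-N4 forms and C2-O5 breaks.

The Wiberg bond orders (IAO basis, at B3LYP-D3(BJ)/def2-SVP) of the bonds that change, each at the reactant end of the path, at the transition state and at the product end: C2-N4 0.03, 0.42, 0.95; C2-O5 0.91, 0.17, 0.01; C6-O5 1.08, 1.57, 1.81; N4-C6 1.84, 1.42, 1.14.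

C2 is the ring carbon with the methyl group, O5 the ring oxygen next to it, and N4 the nitrogen across the ring; in the calculation, at the transition state C2-O5, which breaks, has gone through 81% of its change in bond order, the most among the bonds that form or break, and C2-N4, which forms, through 42%, the least.

Over the bonds that form or break (C2-N4 and C2-O5), and not over those that only change their order, the synchronicity at the transition state comes to 0.69; at 1 all of them would have gone through the same share of their change in bond order.

Again reactant end, transition state, product end of the path: the labelled atoms' IAO charges, at B3LYP-D3(BJ)/def2-SVP, in e: C2 0.08, 0.07, 0.00; O5 -0.35, -0.51, -0.43; C6 0.20, 0.27, 0.31; N4 -0.34, -0.38, -0.24.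

O5 starts as the ring oxygen between C2 and C6 and is drawn in the product as the formyl oxygen; we find that among the labelled atoms O5 has become more negative by 0.16 e on the way to the transition state, more than any other.

Signs left aside, there is more charge on the labelled atoms at the transition state than at the reactant end of the path or at the product end.

The Wiberg orders of an atom's own changing bonds, summed at the reactant end of the path, then at the transition state, then at the product end: O5 (C2-O5 and C6-O5): 1.99, 1.74, 1.82, with a value at the transition state that is neither its lowest nor its highest by as much as 0.10.

For this passage, in which the reacting atoms form a ring of four atoms at the transition state, the calculation gives a barrier in electronic energy above the minimum at the reactant end of the path at ωB97M-V/def2-TZVP//B3LYP-D3(BJ)/def2-SVP in the gas phase that comes to 58.6 kcal/mol.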